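Question: for the shift of the hydroxyl group in `C/C(N)=C(/C)C(C)(C)O` to give `CC(C)=C(C)C(C)(N)O`, what does a forecast made from the structures alone say about the barrier and the transition state, and what does the calculation give?

The forecaster could see the two drawn structures, the list of bonds that change, the method and the medium. It could see no energy, no length and no bond order. The labelled reaction is `C/[C:9](N)=[C:7](/C)[C:2](C)(C)[OH:1]>>C[C:9](N)([OH:1])[C:7](C)=[C:2](C)C`. As drawn, O1 sits on C2, a carbon that also carries two methyl groups, and C7 links C2 to C9. C9 bears the amino group and a methyl group. In the step C2-O1 breaks and C9-O1 forms. C7-C9 drops to a single bond, and C2-C7 rises to a double bond. The reacting atoms O1, C2, C7 and C9 form a ring of four atoms at the transition state.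

The forecaster reasoned that an oxygen bridging both ends of the three-carbon unit in a four-membered arrangement would be costly. It thought that loosening the bond at C2 would leave a tertiary allylic centre with good stabilisation. The forecaster argued that positive character would spread over C2, C7 and C9, and that the nitrogen lone pair would make C9 iminium-like. It expected this push from nitrogen to bring the barrier down relative to a plain allylic alcohol. The forecaster judged that the missing solvent and the four-centred geometry would still keep the cost up. It assumed that reactant and product would be roughly balanced in energy, so the transition state should lie in the middle of the path. Both carbon-oxygen distances were expected to be long and alike, with the breaking bond guessed somewhat shorter than the forming one.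

Now the calculation, beginning with the geometry. The optimised reactant minimum has C2-O1 measuring 1.43 Å at the reactant end of the path. The saddle point shows C2-O1 measuring 2.32 Å at the transition state. For this breaking bond, the forecast of 2.00 Å for C2-O1 came out 0.32 Å too short. The forming contact appears as C9-O1 measuring 2.33 Å. The forecast of 2.10 Å for C9-O1 came out 0.23 Å too short.

The next question is how far each bond has come. On the definitions, the bond orders are of Wiberg's kind, in the IAO basis and the charges are IAO charges, at B3LYP-D3(BJ)/def2-SVP. In these terms C2-O1 has covered 74% of the way to its product bond order at the transition state, and C9-O1 has covered 25% of the way to its product bond order. Over both bonds, the two forming and breaking bonds have made 50% of their change in bond order on average. As to where the saddle point lies on the path, the blind forecast that the transition state would be central holds: the saddle point is central.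

Finally the energy. By convention, unless something else is named, an energy here is an electronic energy at ωB97M-V/def2-TZVP on geometries from B3LYP-D3(BJ)/def2-SVP in the gas phase, and a barrier is counted from the minimum at the reactant end of the path. The two minima are separated by a reaction energy of 1.1 kcal/mol in electronic energy between the minima at the two ends of the path at ωB97M-V/def2-TZVP//B3LYP-D3(BJ)/def2-SVP in the gas phase. The climb to the four-membered transition state comes out as a barrier of 56.1 kcal/mol in electronic energy above the minimum at the reactant end of the path at ωB97M-V/def2-TZVP//B3LYP-D3(BJ)/def2-SVP in the gas phase. On that height, the blind forecast of 34.0 kcal/mol for the barrier in electronic energy above the minimum at the reactant end of the path at ωB97M-V/def2-TZVP//B3LYP-D3(BJ)/def2-SVP in the gas phase came out 22.1 kcal/mol too low.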